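Study notes for later, one step as drawn: `O=c1[nH]cnc2c1c(-c1ccccc1)cn2[C@@H]1O[C@@H]([C@@H](F)[C@H]1[OH:9])CO.[n+:6]1(ccc(cc1)N(C)C)[C:7](=O)C.[O-:5][C:2](=O)C(C)C>>[C@H]1([C@@H](F)[C@H]([C@H](n2cc(-c3ccccc3)c3c(=O)[nH]cnc23)O1)[O:9][C:7](C)=O)CO.CC(C)[C:2](=O)[OH:5].CN(C)c1cc[n:6]cc1`

The forecaster thought of the acetyl group on the pyridinium as strongly activated, and it reasoned that only partial attack by O9 on C7 would be needed before the pyridine began to leave. It pictured a tight ion pair in the gas phase, with the isobutyrate lying against the pyridinium ring. The forecaster argued that this electrostatic attraction would have to be partly paid back once charge shifted. It reasoned that the charge would be neutralised over the step. The forecaster judged that the dimethylamino group would make the pyridine a good but not outstanding leaving group, since that group should stabilise the acyl pyridinium by donation. The forecaster expected the hydroxyl to be slightly less nucleophilic because of the neighbouring fluorine and the ring carbon bearing the heterocycle. Still, the forecaster reasoned that a strong base in the gas phase would make proton removal very favourable once O9 neared C7. The forecaster concluded with one figure for the barrier. On the leaving group, the forecaster reasoned that a tetrahedral adduct bearing a neutral pyridine would be poorly bound, so C7-N6 should be clearly stretched at the saddle point. It expected O9-C7 to be somewhat longer than a normal single bond but clearly formed there. The forecaster saw the structures, the bonds that change, the method and the questions, and no number.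

What happens here is an acyl transfer from an acyl pyridinium ion to an alcohol, with a carboxylate taking the proton. As drawn, the positive charge stands on N6 and the negative charge on O5. C7 carries a methyl group, a carbonyl oxygen and N6. In the products O9 bears the acetyl group, O5 bears the former H9, and N6 is a neutral ring nitrogen. O9-C7 and H9-O5 form, while C7-N6 and O9-H9 break.

Now the calculation. A neural network potential named OrbMol v2 provided both geometries and energies. The potential imitates ωB97M-V with def2-TZVPD. A small network taught on like steps at the potential's target DFT level adjusted the electronic energies and left the geometries unchanged. Energies are gas-phase electronic energy, measured from the minimum on the reactant side; in that minimum the molecules lie together as one complex.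

The height of the climb comes up now: this step carries a barrier of 11.5 kcal/mol. The blind forecast of 11.0 kcal/mol for the barrier lies 0.5 kcal/mol under the calculated value. For the balance of the whole step, the calculation shows a reaction energy of -6.5 kcal/mol between the minima at either end, the products staying together as one complex. Only one starting arrangement and conformer of the partners was followed.

Now the bonds, one at a time, beginning with the link to the ring nitrogen. The reactant has C7-N6 of length 1.46 Å at the path's reactant end. The computed saddle point has C7-N6 of length 1.52 Å. The forecast of 1.70 Å for C7-N6 is 0.18 Å longer than the calculated value.

Then the proton, which has two bonds to look at. The reactant shows O9-H9 at 1.02 Å in the path's first minimum. The saddle point shows O9-H9 of length 1.28 Å in the transition state and an H9-O5 distance of 1.14 Å in the transition state. The product shows H9-O5 at 0.98 Å in the path's last minimum.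

Bond orders belong here too: the bond orders are Wiberg values, computed with GFN2-xTB. For the proton, the saddle point has O9-H9 with a bond order of 0.30 in the transition state and H9-O5 with a bond order of 0.53. On the carboxylate, the same structure has C2-O5 with a bond order of 1.30. Around the acetyl carbon, it has C7-N6 with a bond order of 0.85 and O9-C7 with a bond order of 0.23.

The new carbon-oxygen bond remains. The product carries O9-C7 of length 1.38 Å at the end of the path. The saddle point carries O9-C7 measuring 2.09 Å. The forecast of 1.80 Å for O9-C7 is 0.29 Å shorter than the calculated value. The electronic energies include no zero-point energy, while a hydrogen moves in this step. At the end of this path the pyridine has left the carbon; a shallow tetrahedral adduct on the way is not ruled out at the reference level.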